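Here is the problem as it is set. We are given the rearrangement `C=[CH:1][C:5](=O)[N:6]=[C:4]=N>>[H]/N=[C:4](\[N:6]=[C:5]=O)[CH:1]=C`, one molecule on each side. How high is the barrier, and where between reactant and product does the transition state stand? For the convention, energies are given in electronic energy at B3LYP-D3/TZVP in the gas phase, unless something else is named, and a barrier is counted from the reactant as the data set optimised it on its own. The energies are the RGD1 data set's own, at B3LYP-D3/TZVP; the set assigned the saddle point to this reaction with a trained classifier and reports no path followed from it at a DFT level; bond orders and charges are ours, at B3LYP-D3(BJ)/def2-SVP on the data set's geometries. The data set lists this step in the opposite direction: the side told here as the reactant is the one that it lists as the product, and the barrier told here is counted from the data set's own energies of the saddle point and of that side.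

Let us read the structures. In the reactant `C=[CH:1][C:5](=O)[N:6]=[C:4]=N` the vinyl carbon C1 is bonded to the acyl carbon C5, C5 is bonded to N6, and N6 is bonded to the cumulene carbon C4, which carries a terminal nitrogen. In the product `[H]/N=[C:4](/[CH:1]=C)[N:6]=[C:5]=O` the vinyl group sits on C4, which is now an imine carbon, and C5 has become the carbon of an isocyanate group. So C1-C5 breaks and C4-C1 forms. N6 is bonded to both carbons on both sides. The drawn double bond of N6 stands toward C4 in the reactant and toward C5 in the product: C4-N6 drops to a single bond, and N6-C5 rises to a double bond. The reacting atoms C1, C5, N6 and C4 make a ring of four atoms at the saddle point.

What would we say without a computer? The forecaster reasoned that the isocyanate growing at the acyl carbon weakens the bond to the departing vinyl group. It thought that the cumulene carbon accepts an incoming carbon readily. The forecaster argued that the pi system of the vinyl group could interact with both carbons, and it expected this to ease the four-centred arrangement. The barrier was therefore expected to be high for a rearrangement but below that of a forbidden shift. For the geometry, the forecaster pictured a nearly symmetric ring with both carbon-carbon contacts strongly stretched, and it expected the forming one to be slightly the longer.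

Now the barrier. The calculation gives a 60.6 kcal/mol barrier in electronic energy at B3LYP-D3/TZVP in the gas phase (above the reactant as the data set optimised it on its own). On the height, then: the blind forecast of 38.0 kcal/mol for the barrier in electronic energy at B3LYP-D3/TZVP in the gas phase (above the reactant as the data set optimised it on its own) was 22.6 kcal/mol too low.

Next, the two sides against each other. The calculation gives a reaction energy in electronic energy at B3LYP-D3/TZVP in the gas phase (between the molecules of the two sides, each as the data set optimised it on its own) that comes to -8.2 kcal/mol. For the way back it gives a reverse barrier of 68.8 kcal/mol in electronic energy at B3LYP-D3/TZVP in the gas phase (above the product as the data set optimised it on its own).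

Now the geometry of the four-membered ring. The calculation places C1-C5 at 1.71 Å and C4-C1 at 1.78 Å at the transition state. On the breaking bond: the forecast of 1.95 Å for C1-C5 was 0.24 Å too long. On the forming bond: the forecast of 2.05 Å for C4-C1 was 0.27 Å too long.

How far has each bond changed in that one picture? A word on the measures: bond orders are Wiberg bond orders in the IAO basis and charges are IAO charges, at B3LYP-D3(BJ)/def2-SVP on the data set's geometries. The calculation finds C1-C5 with a bond order of 0.64 at the transition state and C4-C1 with a bond order of 0.54. As shares: C1-C5 stands at 37% of its change in bond order, and C4-C1 stands at 52% of its change in bond order. The two bonds at the pivot nitrogen come out as C4-N6 with a bond order of 1.27 and N6-C5 with a bond order of 1.30. For the migrating carbon and its two partners the calculation gives C1 with a charge of -0.24 e, C4 with a charge of 0.36 e and C5 with a charge of 0.47 e.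

That leaves the position of the saddle point between the two sides. By the bond orders, on average the two forming and breaking bonds stand at 45% of their change in bond order, and the transition state is central.

In short: a barrier of 60.6 kcal/mol in electronic energy at B3LYP-D3/TZVP in the gas phase (above the reactant as the data set optimised it on its own); a central transition state.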